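The forecaster could see the structures and the bonds that change. The numbers of the calculation stayed hidden from it. The reaction as drawn is `CC/[CH:3]=[N+:8](/C)[CH2-:2].C/[CH:9]=[CH:1]/OC(F)(F)F>>CC[C@H:3]1[N:8](C)[CH2:2][C@H:9](C)[C@H:1]1OC(F)(F)F`. The step drawn here, read from left to right, is a 1,3-dipolar cycloaddition of an azomethine ylide to an alkene. Partner A is `[CH2-:2]/[N+:8](C)=[CH:3]\CC`, which bears C2, C3 and N8, and partner B is `C/[CH:9]=[CH:1]/OC(F)(F)F`, which bears C1 and C9.

Partner A carries an ethyl group on C3, a methyl on N8 and a bare methylene end at C2. N8 bears the formal positive charge and C2 the formal negative charge. Partner B carries the trifluoromethoxy group on C1 and a methyl on C9. In the drawn product C3-C1 and C2-C9 are new bonds, and they close a five-membered ring of N8, C2, C9, C1 and C3. C3-N8 and C1-C9, both drawn double in the reactants, drop to single bonds.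

The forecaster reasoned that the occupied frontier orbital of partner A should lie high because the nitrogen carried only a methyl and neither end bore an acceptor group. That orbital should make it a willing partner even for an alkene that was not strongly activated. The orbital gap to partner B was expected to be small, since the trifluoromethoxy group should polarize the alkene only mildly. The forecaster inferred the height of the barrier from that gap, with some added cost expected from bringing two substituted carbons together. The forecaster judged the methylene end C2 to be the most nucleophilic site, and it expected C2-C9 to be the shorter contact at the transition state. C3-C1 was expected to stay longer because C3 carried an ethyl group and C1 the trifluoromethoxy group. The forecaster concluded that the transition state should be early because partner A was so reactive and the reaction so strongly exothermic.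

The calculation takes up these points one at a time. Height comes first. Unless the sentence names something else, read every energy as electronic energy with zero-point energy at ωB97M-V/def2-TZVP on geometries from B3LYP-D3(BJ)/def2-SVP in the gas phase and every barrier as measured from the separated molecules. The transition state computed for this step is the endo one; the exo one lies lower in energy. Endo and exo go by the alkene's methyl group here, and not by its ether group. Between the two partners, the gap from the HOMO of partner B to the LUMO of partner A at B3LYP-D3(BJ)/def2-SVP, 7.1 eV, is larger than the gap from the HOMO of partner A to the LUMO of partner B at B3LYP-D3(BJ)/def2-SVP, 4.2 eV. Partner A brings the HOMO of partner A at -4.1 eV at B3LYP-D3(BJ)/def2-SVP, and partner B brings the LUMO of partner B at 0.1 eV at B3LYP-D3(BJ)/def2-SVP. Reaching the saddle point costs each partner distortion: the electronic distortion energy of partner A at B3LYP-D3(BJ)/def2-SVP in the gas phase, 8.2 kcal/mol, and that of partner B, 8.5 kcal/mol, are about the same. Set beside these is an electronic interaction energy of -17.4 kcal/mol between the two distorted partners at the transition state at B3LYP-D3(BJ)/def2-SVP in the gas phase. For the step as a whole, the calculation gives a barrier of 5.4 kcal/mol in electronic energy with zero-point energy above the separated molecules at ωB97M-V/def2-TZVP//B3LYP-D3(BJ)/def2-SVP in the gas phase. The blind forecast of 11.0 kcal/mol for the barrier in electronic energy with zero-point energy above the separated molecules at ωB97M-V/def2-TZVP//B3LYP-D3(BJ)/def2-SVP in the gas phase was 5.6 kcal/mol too high. Formation of the ring comes with a reaction energy of -67.7 kcal/mol in electronic energy with zero-point energy between the separate, relaxed molecules of the two sides at ωB97M-V/def2-TZVP//B3LYP-D3(BJ)/def2-SVP in the gas phase.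

Next comes the geometry of the saddle point. The optimised structure has C3-C1 at 2.54 Å at the transition state. The forecast of 2.38 Å for C3-C1 was 0.16 Å too short. The other new bond stands with C2-C9 at 2.44 Å. The forecast of 2.20 Å for C2-C9 was 0.24 Å too short. Placed side by side, C2-C9 at the transition state, 2.44 Å, is shorter than C3-C1, 2.54 Å. For comparison, the finished ring has C3-C1 at 1.55 Å at the product end of the path and C2-C9 at 1.56 Å.

How far have the bonds come at that point? By bond order is meant the Wiberg bond order in the IAO basis, by charge the IAO charge, at B3LYP-D3(BJ)/def2-SVP. The new bonds show a C3-C1 bond order of 0.23 at the transition state and a C2-C9 bond order of 0.27. Inside the two partners stand a C3-N8 bond order of 1.33, a C1-C9 bond order of 1.63 and a C2-N8 bond order of 1.31. Between the partners, partner A has given up 0.18 e of charge at the transition state, and partner B has taken up 0.18 e of charge at the transition state. Along the path the bonds change in one stage, with a synchronicity of 0.93 at the transition state. At the transition state, C2-C9 and C3-C1 are about equally far along. In numbers, C3-C1 has covered 23% of the way to its product bond order at the transition state, and C2-C9 has covered 26% of the way to its product bond order. The two forming bonds have made 24% of their change in bond order on average. The blind forecast that the transition state would be early holds: this is an early transition state.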